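The reaction as drawn is `[CH:9](=[CH2:7])CN(C(=O)C)c1[c:1]cc(/C=C2/S/C(=N/c3cc(ccc3)Cl)NC2=O)cc1>>c1c2N(C[CH:9][CH2:7][c:1]2cc(/C=C2/S/C(NC2=O)=N/c2cccc(Cl)c2)c1)C(=O)C`. In the reactant, C1 is the radical centre, a carbon of the benzene ring, and it stands next to the ring carbon that carries the nitrogen. That nitrogen bears an acetyl group and an allyl group. In the allyl group, C9 is the inner alkene carbon, bonded to the methylene group on nitrogen, and C7 is the terminal alkene carbon. Para to the nitrogen, an alkene unit links the benzene ring to a five-membered ring holding sulfur and nitrogen. Between C1 and C7 lie the neighbouring ring carbon, the nitrogen, the methylene group and C9, so joining C1 and C7 closes a ring through all of these atoms. C7-C1 forms, and no bond breaks as drawn. C7-C9 falls to a single bond, and the product has its radical centre on C9. The step is a closure of a six-membered ring by an aryl radical at an allyl group.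

How far apart are C7 and C1 at the transition state, and how much of the alkene character of C7-C9 has gone there? The reactant has C7-C9 measuring 1.32 Å at the path's reactant end. The transition state shows C7-C1 at 2.33 Å in the transition structure, beside C7-C9 measuring 1.35 Å in the transition structure. The product has C7-C1 of length 1.51 Å in the path's last minimum, beside C7-C9 at 1.49 Å in the path's last minimum.

How high does the barrier lie, and where does the product lie in energy? Both geometries and energies were computed with a neural network potential, OrbMol v2. Here, the zero is the path's first minimum, in gas-phase free energy (low modes after Grimme, 1 atm and 298 K). This ring closure has a 5.0 kcal/mol barrier. For the step as a whole, the computation gives a -38.2 kcal/mol reaction energy between the two end minima. The barrier belongs to a single starting conformer. The potential imitates ωB97M-V with def2-TZVPD.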